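At the saddle point of `C[C:1](C)=[N+:7]=[N-:6].COC[CH:2]=[C:8](C)C>>COC[C@H:2]1[N:6]=[N:7][C:1](C)(C)[C:8]1(C)C`, the ring in which the bonds change has five atoms: C1, N7, N6, C2 and C8. In `C[C:1](C)=[N+:7]=[N-:6]`, C1 carries two methyl groups and is doubly bonded to N7, and N7 is joined to the terminal nitrogen N6. In `COC[CH:2]=[C:8](C)C`, the double bond C8-C2 has two methyl groups on C8 and a methoxymethyl group on C2. The step drawn here, read from left to right, is a 1,3-dipolar cycloaddition of a diazo compound to an alkene. Read from the drawn structures, C1-C8 forms and N6-C2 forms, and the ring closes; C1-N7 drops to a single bond, and C8-C2 drops to a single bond.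

The saddle point and the minima on both sides were optimised at B3LYP-D3(BJ)/def2-SVP, and each further level is a single point on those geometries. What does the dispersion term do to the barrier on these structures? What does PBE0-D3(BJ)/def2-SVP do to it, and what does PBE0-D3(BJ)/def2-TZVP do? How high is the barrier at each level, and what reaction energy goes with each? The setting, unless another is named: electronic energy, B3LYP-D3(BJ)/def2-SVP, the gas phase, with a barrier measured from the separated molecules.

The dispersion term comes first: at B3LYP-D3(BJ)/def2-SVP, in electronic energy, the D3(BJ) dispersion term lowers the barrier, counted from the separated molecules, by 11.4 kcal/mol. Next comes the change of functional with the basis set kept: set against B3LYP-D3(BJ)/def2-SVP, PBE0-D3(BJ)/def2-SVP//B3LYP-D3(BJ)/def2-SVP moves the barrier, counted from the separated molecules, by 0.3 kcal/mol: the two values count as about the same; both barriers are in electronic energy in the gas phase. For the change of basis set and functional together, set against B3LYP-D3(BJ)/def2-SVP, PBE0-D3(BJ)/def2-TZVP//B3LYP-D3(BJ)/def2-SVP raises the barrier, counted from the separated molecules, by 3.9 kcal/mol; both barriers are in electronic energy in the gas phase. Now the barriers themselves, in the same order of levels. Level after level on the same structures (the saddle point and the minima on both sides, from B3LYP-D3(BJ)/def2-SVP), the barrier in electronic energy above the separated molecules in the gas phase reads 10.7 kcal/mol at B3LYP-D3(BJ)/def2-SVP, 22.1 kcal/mol at B3LYP/def2-SVP, 11.0 kcal/mol at PBE0-D3(BJ)/def2-SVP and 14.6 kcal/mol at PBE0-D3(BJ)/def2-TZVP.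

Reaction energies compare the minima of the two sides of the step, and they are taken here in the same order of levels. The calculation assigns the step a -33.9 kcal/mol reaction energy at B3LYP-D3(BJ)/def2-SVP in the gas phase, in electronic energy, between the separate, relaxed molecules of the two sides. Next in the order stands a -23.2 kcal/mol reaction energy at B3LYP/def2-SVP//B3LYP-D3(BJ)/def2-SVP in the gas phase, in electronic energy, between the separate, relaxed molecules of the two sides. The third entry is a -41.6 kcal/mol reaction energy at PBE0-D3(BJ)/def2-SVP//B3LYP-D3(BJ)/def2-SVP in the gas phase, in electronic energy, between the separate, relaxed molecules of the two sides. The fourth entry is a -38.0 kcal/mol reaction energy at PBE0-D3(BJ)/def2-TZVP//B3LYP-D3(BJ)/def2-SVP in the gas phase, in electronic energy, between the separate, relaxed molecules of the two sides.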